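`N#Cc1cccc([CH2:5][OH:7])c1.C/[CH:3]=[N:1]/C`

Make H5-C3 and H7-N1, break H5-C5 and O7-H7: those are the bonds to find in this drawing, `N#Cc1cccc([CH2:5][OH:7])c1.C/[CH:3]=[N:1]/C>>N#Cc1cccc([CH:5]=[O:7])c1.C[CH2:3][NH:1]C`. As drawn, from left to right, this step is an uncatalysed transfer of two hydrogens from an alcohol to an imine.

On the left stand two molecules. The alcohol is a benzene ring carrying a cyano group and, meta to it, a hydroxymethyl group, with C5 as the carbon of that group and O7 as its oxygen. C5 holds the ring, O7, H5 and one further hydrogen, and O7 holds H7. In the imine, C3 carries a methyl group and a hydrogen and is double-bonded to N1, and N1 carries a methyl group. On the right stand an aldehyde and an amine. H5 passes from C5 to C3, and H7 passes from O7 to N1. C5-O7 rises to a double bond, which gives the aldehyde, with C5 holding the ring and its one remaining hydrogen. C3-N1 drops to a single bond, which gives the amine, with an ethyl and a methyl group on N1. C3 now holds the former H5 along with its methyl group and its hydrogen, and N1 holds the former H7.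

A reaction energy is the difference between the separate, relaxed molecules of the two sides; all energies are electronic energies in the gas phase; the geometries come from B3LYP-D3(BJ)/def2-SVP and stay the same at both levels. At M06-2X/def2-TZVP this step's reaction energy is -3.9 kcal/mol; at ωB97M-V/def2-TZVP it is -5.0 kcal/mol: the reaction energy shifts by -1.1 kcal/mol. In this class, with 168 steps counted, the median shift is -1.2 kcal/mol, with eight of ten between -1.6 kcal/mol and -0.9 kcal/mol; among those counted, this step lies inside that span. For a further step of this class, the class's rule gives that step's reaction energy at ωB97M-V/def2-TZVP as the one at M06-2X/def2-TZVP less 1.2 kcal/mol, give or take 0.4 kcal/mol, as far as that span reaches from the median; that margin is on the change of level alone. Worked on this step, -3.9 kcal/mol less 1.2 kcal/mol makes -5.1 kcal/mol; the value computed at ωB97M-V/def2-TZVP is -5.0 kcal/mol, a gap of 0.1 kcal/mol, inside the margin.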